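The groups on and next to the reacting atoms can be read from the drawing: `C[N-:7][N+:1]#[C:3]C(F)(F)F.C[C:9]#[CH:2]>>C[n:7]1[n:1][c:3](C(F)(F)F)[c:9](C)[cH:2]1`. The step drawn here, read from left to right, is a 1,3-dipolar cycloaddition of a nitrile imine to an alkyne. The nitrile imine `C[N-:7][N+:1]#[C:3]C(F)(F)F` carries a methyl group on N7, which bears the formal negative charge, and a trifluoromethyl group on C3. Between these two atoms stands N1, which bears the formal positive charge and is triply bonded to C3. The alkyne `[CH:2]#[C:9]C` has a methyl group on C9 and one hydrogen on C2, and these two carbons share the triple bond. Two bonds form: C3-C9 joins the carbon bearing the trifluoromethyl group to the carbon bearing the methyl group, and N7-C2 joins the methylated nitrogen to the carbon bearing the hydrogen. The product `C[c:9]1[cH:2][n:7](C)[n:1][c:3]1C(F)(F)F` is a neutral ring of five atoms, in the sequence N7, N1, C3, C9, C2. In this ring, C3-N1 and C9-C2 each drop to a double bond. The trifluoromethyl group and the methyl group from the alkyne stand on adjacent ring carbons, and N1 carries no substituent. A solvent model enters by single points alone, on the geometries optimised in the gas phase; the zero of every barrier is the separated molecules; all barriers rest on electronic energies from B3LYP-D3(BJ)/def2-SVP. From the gas phase to a conductor-like polarizable continuum model of toluene this step's barrier goes from 5.0 kcal/mol to 6.4 kcal/mol: a change of +1.4 kcal/mol. Across the 341 steps counted in this class, the median of the shifts is +1.2 kcal/mol, and +0.8 kcal/mol to +1.7 kcal/mol is the span of eight in ten; this step is one of the counted; it lies within that span. Should a further step of the class come up, add 1.2 kcal/mol to its barrier in the gas phase to estimate the one in the conductor-like model of toluene, the margin being 0.5 kcal/mol (so far does the span reach from its median); the margin takes up the spread of the shift: how near a continuum model comes to a real solvent is another matter. Worked through for this step, 5.0 kcal/mol plus 1.2 kcal/mol equals 6.2 kcal/mol; in the conductor-like model of toluene the calculation finds 6.4 kcal/mol; the two lie 0.2 kcal/mol apart, inside the margin; without the 1.2 kcal/mol of the rule the gap is 1.4 kcal/mol.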